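`Fc1cccc([C:6]#[N+:8][O-:7])c1.C[C:3](C)=[CH2:5]`

Start with the bonds. C6-C3 forms. O7-C5 forms. Those are the two new bonds, and nothing is marked as breaking outright. C6-N8, drawn triple in the nitrile oxide, ends as a double bond in the product. C3-C5, the double bond of the alkene, drops to a single bond.

Now the molecules. One partner is `Fc1cccc([C:6]#[N+:8][O-:7])c1`. Its C6 carries the fluorophenyl ring, N8 has the positive formal charge, O7 the negative one. The other partner is `C[C:3](C)=[CH2:5]`. C3 bears both methyl groups, and C5 is the methylene end. I join C6 to C3 and O7 to C5. I get `C[C:3]1(C)[C:6](c2cccc(F)c2)=[N:8][O:7][CH2:5]1`, a five-membered ring as drawn. In it the carbon with the two methyl groups is bonded to the carbon with the aryl group, and the methylene is bonded to oxygen.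

At the saddle point the reacting atoms form a ring of five atoms. I list them: C6, N8, O7, C5, C3. Good.

The saddle point and the minima on both sides were optimised at B3LYP-D3(BJ)/def2-SVP. All other levels are single points on those structures.

What is open? How high is the barrier? What does the ring closure give back? And what does each other level say of these structures?

I need a convention before any energy: barriers are counted from the separated molecules; unless something else is named they are given in electronic energy, in the gas phase, at B3LYP-D3(BJ)/def2-SVP.

I take the geometry's own level as the starting entry. For the climb I note a barrier in electronic energy above the separated molecules at B3LYP-D3(BJ)/def2-SVP in the gas phase that comes to 13.4 kcal/mol. For the whole step I note a reaction energy in electronic energy between the separate, relaxed molecules of the two sides at B3LYP-D3(BJ)/def2-SVP in the gas phase that comes to -39.6 kcal/mol.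

Next I keep the basis set of the geometry and change the other part of the name. The calculation finds a barrier in electronic energy above the separated molecules at ωB97X-D/def2-SVP//B3LYP-D3(BJ)/def2-SVP in the gas phase that comes to 16.6 kcal/mol. As for the shift, going from B3LYP-D3(BJ)/def2-SVP to ωB97X-D/def2-SVP//B3LYP-D3(BJ)/def2-SVP, in electronic energy in the gas phase, raises the barrier, counted from the separated molecules, by 3.3 kcal/mol. The step as a whole comes with a reaction energy in electronic energy between the separate, relaxed molecules of the two sides at ωB97X-D/def2-SVP//B3LYP-D3(BJ)/def2-SVP in the gas phase that comes to -46.5 kcal/mol.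

Now the two levels with the other basis set, one after another. The single points yield a barrier in electronic energy above the separated molecules at PBE0-D3(BJ)/def2-TZVP//B3LYP-D3(BJ)/def2-SVP in the gas phase that comes to 15.8 kcal/mol. Against my starting entry, going from B3LYP-D3(BJ)/def2-SVP to PBE0-D3(BJ)/def2-TZVP//B3LYP-D3(BJ)/def2-SVP, in electronic energy in the gas phase, raises the barrier, counted from the separated molecules, by 2.4 kcal/mol. For reactants to product I write down a reaction energy in electronic energy between the separate, relaxed molecules of the two sides at PBE0-D3(BJ)/def2-TZVP//B3LYP-D3(BJ)/def2-SVP in the gas phase that comes to -42.9 kcal/mol.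

One level remains. Here the step has a barrier in electronic energy above the separated molecules at ωB97M-V/def2-TZVP//B3LYP-D3(BJ)/def2-SVP in the gas phase that comes to 17.4 kcal/mol. Its energy balance is a reaction energy in electronic energy between the separate, relaxed molecules of the two sides at ωB97M-V/def2-TZVP//B3LYP-D3(BJ)/def2-SVP in the gas phase that comes to -46.3 kcal/mol. And the shift: going from B3LYP-D3(BJ)/def2-SVP to ωB97M-V/def2-TZVP//B3LYP-D3(BJ)/def2-SVP, in electronic energy in the gas phase, raises the barrier, counted from the separated molecules, by 4.0 kcal/mol.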